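Which bonds have to be made and broken in `O[CH:7]=[O:8].C=[CH:3][NH:9]C>>C=[CH:3][O:8][CH:7](O)[NH:9]C`? The steps of its class are taken from two public data sets and computed anew: those in which the same pattern of bonds between the same elements forms, breaks and changes in order. Let us read the two molecules, and you will find the answer in the labels. On the left stands formic acid, `[O:8]=[CH:7]O`. Its carbon, C7, carries one hydrogen, a hydroxyl group and the oxygen O8, to which it is doubly bonded. Beside it stands an enamine, `C=[CH:3][NH:9]C`. What does its nitrogen carry? N9 has one hydrogen, a methyl group and a vinyl group. It is joined to that vinyl group through C3, the inner carbon, which also bears one hydrogen and the double bond to the terminal methylene carbon. Now read across the arrow. Where does N9 end up? The bond N9-C3 breaks, and a new bond N9-C7 forms. And what does C3 take up in place of the nitrogen? It takes up the oxygen of the acid: a new bond C3-O8 forms, and C7-O8 drops to a single bond. Which atoms take part? They are C3, O8, C7 and N9, and at the saddle point these reacting atoms form a ring of four atoms. The double bond from C3 to the methylene carbon, the hydroxyl group on C7, the methyl group on N9 and every hydrogen remain where they are drawn. What is new on the right? C7 now bears O8 and N9 beside its hydrogen and hydroxyl group, O8 links C7 to C3 as an ether oxygen, and N9 is bound to C7 in place of C3. Electronic energies in the gas phase, barriers from the separated molecules; both levels on geometries from B3LYP-D3(BJ)/def2-SVP. At M06-2X/def2-TZVP this step's barrier is 58.3 kcal/mol, at ωB97M-V/def2-TZVP 57.9 kcal/mol: a move by -0.4 kcal/mol. Of its class 121 steps are computed alike: for them that move has a median of -1.0 kcal/mol, and eight of ten lie between -2.4 kcal/mol and -0.1 kcal/mol: this step lies inside that span. The barrier at M06-2X/def2-TZVP with the class's median added came within 1.4 kcal/mol of the barrier at ωB97M-V/def2-TZVP in eight of ten or more of these steps: allow for as much on a next step of the class. For this step the sum is 57.3 kcal/mol and the barrier at ωB97M-V/def2-TZVP 57.9 kcal/mol: 0.6 kcal/mol apart, within the allowance; taken as it is, the barrier at M06-2X/def2-TZVP misses that at ωB97M-V/def2-TZVP by 0.4 kcal/mol; this step is one of the 121 steps counted.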